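In the reaction as drawn, `C[C:3]1(C)NC(N)[C:4]1=O.[OH2:7]>>C[CH:3](C)NC(N)[C:4](=O)[OH:7]`, C3 carries two methyl groups and the ring nitrogen, C4 is a ketone carbonyl carbon, and the ring carbon bonded to C4 bears an amino group. The steps of one class all share one pattern of changing bonds between the same elements; in this step a carbon-hydrogen bond forms, a carbon-oxygen bond forms, a carbon-carbon bond breaks and a hydrogen-oxygen bond breaks; the members are steps that start from two molecules, taken from a public data set and computed anew. The sorting looks at the changing bonds and at which of them share an atom, at nothing beyond in the molecules; the members hold up to 10 non-hydrogen atoms.

C3 and C4 are bonded to each other in `C[C:3]1(C)NC(N)[C:4]1=O`, a ring of four atoms that is closed by the nitrogen, which bears one hydrogen, and by the carbon with the amino group, which is joined to that nitrogen and to C4. Neither C3 nor C4 bears a hydrogen. The other reactant, `[OH2:7]`, is water; O7 is its oxygen and H7 is one of its two hydrogens. C3-C4, the ring bond between the two reacting carbons, breaks, and O7-H7 breaks in the same step. The new bonds are C3-H7 and C4-O7: each carbon of the broken ring bond takes one fragment of the water, the former H7 on C3 and O7, with its remaining hydrogen, on C4. At the saddle point the reacting atoms C3, H7, O7 and C4 form a ring of four atoms. The product `C[CH:3](C)NC(N)[C:4](=O)[OH:7]` is an open chain: C3 now belongs to an isopropyl group on the nitrogen, and C4 is the carbon of a carboxylic acid group.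

One level throughout, B3LYP-D3(BJ)/def2-SVP, geometries and harmonic frequencies included; 298.15 K, ideal gases at 1 atm each; in this class two molecules meet at the saddle point; each barrier is taken from the separated molecules. A Gibbs free energy of activation adds to the electronic barrier the changes in zero-point energy, thermal enthalpy and, times minus the temperature, entropy. +10.4 kcal/mol: that is the correction of this step, whose barrier is 43.0 kcal/mol in electronic energy and 53.4 kcal/mol in free energy. At the saddle point the two partners travel and tumble as one body; the free motion that is lost shows in the entropy term, +12.0 kcal/mol by itself. 66 of this class's steps give a median correction of +7.8 kcal/mol; their middle four fifths span +6.5 kcal/mol to +9.8 kcal/mol; the step told here lies over that range. A margin of 2.0 kcal/mol around the electronic barrier plus 7.8 kcal/mol took in at least four in five of these steps: keep it for a further step. Checked on this step itself: 50.8 kcal/mol from the rule, 53.4 kcal/mol from the calculation, a distance of 2.6 kcal/mol, outside the margin. This step's electronic barrier is better taken from ωB97M-V/def2-TZVP, which on the same geometries gives 54.5 kcal/mol.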